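`O=C1CC[N+:2](=[CH2:9])[N-:1]1.C/[CH:5]=[CH:6]/C>>C[C@H:5]1[CH2:9][N:2]2CCC(=O)[N:1]2[C@@H:6]1C`

`O=C1CC[N+:2](=[CH2:9])[N-:1]1.C/[CH:5]=[CH:6]/CO>>C[C@@H:5]1[CH2:9][N:2]2CCC(=O)[N:1]2[C@H:6]1CO`

The two reactions drawn here belong to one class: read from left to right, each is a 1,3-dipolar cycloaddition of an azomethine imine to an alkene.

The single change between the two structures lies on C6: the methyl member has a methyl group there, and the hydroxymethyl member has a hydroxymethyl group. This group stands directly on an atom that gains a bond in the reaction. In the hydroxymethyl member, the hydroxyl oxygen is attached to the group's carbon, outside the set of reacting atoms. The dipole is common to both reactions. It is built on a five-membered ring of two nitrogens, two methylene carbons and one carbonyl carbon. N1 bears the formal negative charge and is bonded to the carbonyl carbon; N2 bears the formal positive charge and is double-bonded to the methylene carbon C9, which stands outside the ring. Each alkene is trans, with its double bond between C5 and C6, and C5 carries a methyl group in both members. In both reactions C9-C5 and N1-C6 form as new bonds, while C9-N2 and C5-C6 each drop to a single bond. Each product is neutral and has two five-membered rings sharing the nitrogen-nitrogen bond. The new ring runs through N1, N2, C9, C5 and C6, and C5 and C6 are stereocentres as drawn.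

One set of geometries, from B3LYP-D3(BJ)/def2-SVP, serves both kinds of energy, and the harmonic frequencies come from there too; at 1.0 kcal/mol or less a gap counts as too close to call; the barriers are given at B3LYP-D3(BJ)/def2-SVP, in the gas phase, all of them; for either member a barrier is the height above the separated molecules; for the free energies every molecule counts as an ideal gas at 1 atm and 298.15 K; the free energy, unlike the electronic energy, counts that two separate molecules give up free motion to reach one saddle point. Where a member can go endo or exo, its exo transition state is the one taken; the endo paths are not compared here.

In electronic energy the barrier is 6.9 kcal/mol for the methyl member and 2.8 kcal/mol for the hydroxymethyl member: the two lie 4.1 kcal/mol apart, and the hydroxymethyl member has the lower barrier.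

In free energy the calculation gives 22.2 kcal/mol for the methyl member and 19.2 kcal/mol for the hydroxymethyl member: the two lie 3.0 kcal/mol apart, and the hydroxymethyl member has the lower barrier.

The change from electronic energy to free energy moves the methyl member's barrier by +15.3 kcal/mol and the hydroxymethyl member's by +16.4 kcal/mol; taken as the hydroxymethyl member's barrier less the methyl member's, the gap is -4.1 kcal/mol in electronic energy and -3.0 kcal/mol in free energy, a move of 1.1 kcal/mol.

Taking the counted pairs of the class together, 105 pairs of 134 reactions, a single barrier moves by a median of 15.2 kcal/mol, the gap of a pair by a median of 0.5 kcal/mol, signs left aside; eight of ten gaps stay within 1.0 kcal/mol; 79 of the pairs have a gap that is called in electronic energy: in free energy the order is kept in 72 of these, turned round in none and too close to call in 7; this pair is one of those counted.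

As for a further pair of this class, the gap in free energy is estimated as the gap in electronic energy, plus or minus 1.0 kcal/mol in eight cases of ten; against a gap's 0.5 kcal/mol, a barrier's own median move is 15.2 kcal/mol: twice as much or more; none of these numbers says how accurate the harmonic treatment is.

Here the gap moves by 1.1 kcal/mol, which is beyond the allowance of 1.0 kcal/mol; the order of the two holds, with the hydroxymethyl member the lower in electronic energy as in free energy.

How often such an estimate holds was counted on some computed cases of the class; for further cases it may hold less often.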